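Which bonds have to be made and broken in this step: `C[C:8](=[CH2:7])[C:9](c1cccc([N+](=O)[O-])c1)=[N+:2]=[N-:1]>>C[C:8]1=[C:9](c2cccc([N+](=O)[O-])c2)[N:2]=[N:1][CH2:7]1`?

The step drawn here, read from left to right, is a 1,5-electrocyclisation of a vinyldiazo compound to a 3H-pyrazole.

One new bond has to be made, C7-N1, and no bond has to be broken. To see how that can be, take the left side atom by atom. The reactant is an open chain, and the atoms that react run along it in the order C7, C8, C9, N2, N1. C7 is a methylene end with two hydrogens, and a double bond joins it to C8. C8 carries a methyl group, and a single bond joins it to C9. C9 is the carbon of the diazo group, and it also carries a phenyl ring with a nitro group in the meta position. A double bond ties C9 to N2, and N2 is tied in turn to N1 at the far end of the chain. As drawn, N2 bears a formal positive charge and N1 a formal negative charge.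

Now the right side. The product is a five-membered ring with two adjacent nitrogen atoms. The new bond C7-N1 closes this ring, and neither N1 nor N2 bears a formal charge any more. C7-C8 drops to a single bond, and C7 is now a ring methylene standing between C8 and N1. C8-C9 rises to a double bond, with the methyl group at one end of it and the nitrophenyl ring at the other. C9 is now tied to N2 by a single bond.

One set of geometries, optimised at B3LYP-D3(BJ)/def2-SVP, serves both levels; by reaction energy is meant the difference between the reactant and the product, each at its lowest located minimum; the comparison is of electronic energies in the gas phase.

For this step the calculation gives a reaction energy of -11.9 kcal/mol at B3LYP/def2-SVP and of -11.5 kcal/mol at B3LYP-D3(BJ)/def2-SVP, a shift of +0.4 kcal/mol.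

Within the class, over 97 counted steps, the shift has its median at +0.4 kcal/mol; 0.0 kcal/mol to +0.7 kcal/mol holds eight of ten; this step is among those counted and lies inside that span.

With a further step of this class in hand, the estimate of the reaction energy at B3LYP-D3(BJ)/def2-SVP is the value at B3LYP/def2-SVP plus 0.4 kcal/mol, usually to within 0.4 kcal/mol, as far as that span reaches from the median; that margin is on the change of level alone.

Worked on this step, -11.9 kcal/mol plus 0.4 kcal/mol makes -11.5 kcal/mol: the value at B3LYP-D3(BJ)/def2-SVP, to the tenth.

How often such an estimate holds was counted on some computed cases of the class; for further cases it may hold less often.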